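For the reaction `C(#C[C:8]#[CH:9])C#CC#C/C=C/C=C/[C@@H](C)O.C1CC([N:4]=[N+:2]=[N-:6])CCC1>>C(#CC#C[c:8]1[n:4](C2CCCCC2)[n:2][n:6][cH:9]1)C#C/C=C/C=C/[C@@H](C)O`, how high does the barrier lie, and how long are C9-N6 and C8-N4 at the transition state?

The forecaster thought that the azide would have to bend and that the alkyne would have to distort, and that this cost would make up the barrier. It reasoned that the long conjugated chain should help, with a lower empty orbital making the alkyne a better acceptor. It expected the chain to spread the bending distortion at C8, so that the triple bond would deform more easily. The forecaster judged this help to be moderate. The forecaster argued that counting from a bound arrangement of the partners would add back some energy, since the azide would lie favourably along the polarisable chain. It thought that the cyclohexyl group would hold back the approach to the substituted carbon.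

For the lengths, the forecaster reasoned that the unhindered N6 would approach C9, the more electrophilic end. It argued that attack there would put developing negative charge on C8, where the chain could stabilise it. The forecaster concluded that C9-N6 should be the more advanced bond, at a distance short of C8-N4. It expected C8-N4 to be held back by the cyclohexyl group, by the substituent on C8 and by what it mistakenly took to be the lower reactivity of the substituted azide nitrogen, which is in fact the azide's more nucleophilic end. The forecaster saw the structures, the bonds that change, the method and the questions, and no number.

In kind, the step is a cycloaddition of an azide to a terminal alkyne that gives the 1,5-triazole.

The substrate is a chain of four conjugated triple bonds, and C9 is its terminal carbon, bearing a hydrogen. C8 carries the rest of the chain. In the azide, N4 bears the cyclohexyl group, N2 is the middle nitrogen and N6 is the terminal one. Two bonds form, C9-N6 and C8-N4, and they close the triazole ring of the product.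

Now the energy.

Energies and structures stem from the neural network potential OrbMol v2. The potential approximates ωB97M-V/def2-TZVPD. Energies and geometries both include a correction from a small network taught on related steps at the potential's target DFT level.

The zero is the complex of the two partners, in gas-phase electronic energy.

This step carries a reaction energy of -69.9 kcal/mol from one end of the path to the other.

For the height of the climb, the computation yields a barrier of 23.3 kcal/mol. The start is one located arrangement of the partners, in one conformer, which need not be the lowest.

The blind forecast of 19.0 kcal/mol for the barrier lay 4.3 kcal/mol too low.

Next comes the geometry of the saddle point. GFN2-xTB provided both the charges and the Wiberg bond orders. Inside the two reacting partners, the computed structure has a C9-C8 bond order of 2.41 at the saddle point, beside an N4-N2 bond order of 1.50 and an N2-N6 bond order of 2.04. For the two new bonds, the same structure shows a C9-N6 bond order of 0.32 and a C8-N4 bond order of 0.22.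

The distances answer the second part of the question. The closed ring has C9-N6 at 1.35 Å at the path's end. Against that stands C9-N6 at 2.08 Å in the transition structure. The forecast of 1.98 Å for C9-N6 was 0.10 Å too short.

For the other new bond, the closed ring has C8-N4 measuring 1.36 Å in the path's last minimum. Beside that comes C8-N4 at 2.18 Å at the saddle point. The forecast of 2.30 Å for C8-N4 was 0.12 Å too long.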